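I start with what the forecaster had. It saw the structures, the bonds that change, the level and the medium. It saw no number of the calculation. So I look at the same drawing first.

`O=[N+]([O-])c1ccc([C:3]([O:8][CH2:6][CH:7]=[CH2:4])=[CH2:9])cc1>>O=[N+]([O-])c1ccc([C:3](=[O:8])[CH2:9][CH2:4][CH:7]=[CH2:6])cc1`

As drawn, from left to right, this step is a Claisen-type [3,3]-sigmatropic rearrangement of an allyl vinyl or allyl aryl ether, sulfide or amine.

I read the atoms one by one. O8 bridges C3 and C6. C3 carries the ring with the nitro group, and it also carries the methylene end C9 through a double bond. On the other side of O8 lies the chain C6, C7, C4, with its double bond between C7 and C4. Now the changes. C9-C4 forms. O8-C6 breaks. C3-O8 rises to a double bond, and C9-C3 drops to a single bond. C6-C7 rises to a double bond, and C7-C4 drops to a single bond. I commit to that reading. The path in question has the reacting atoms in a ring of six atoms, arranged as a boat.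

Now the forecaster's thinking. The forecaster reasoned that a boat should cost more than a chair. The forecaster expected the aryl ring on C3 to lower the barrier somewhat. It argued that this ring could conjugate with the carbon-oxygen double bond growing at C3. It thought the nitro group would blunt that help. The forecaster guessed its barrier from these opposing effects. For the geometry, it expected the breaking bond O8-C6 to be stretched well beyond a single bond. It expected the forming bond C9-C4 to be still long. The forecaster judged making and breaking to be roughly balanced, so the transition state should sit centrally on the path.

I stop there and turn to the calculation. What follows is enthalpy at ωB97M-V/def2-TZVP on geometries from B3LYP-D3(BJ)/def2-SVP in the gas phase, with each barrier counted from the reactant at its lowest located minimum, wherever nothing else is named.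

The height comes first. The calculation gives a 32.3 kcal/mol barrier at ωB97M-V/def2-TZVP//B3LYP-D3(BJ)/def2-SVP in the gas phase, in enthalpy, above the reactant at its lowest located minimum. The blind forecast of 29.0 kcal/mol for the barrier in enthalpy above the reactant at its lowest located minimum at ωB97M-V/def2-TZVP//B3LYP-D3(BJ)/def2-SVP in the gas phase proved 3.3 kcal/mol too low.

The step as a whole comes to a -19.5 kcal/mol reaction energy at ωB97M-V/def2-TZVP//B3LYP-D3(BJ)/def2-SVP in the gas phase, in enthalpy, between the reactant and the product, each at its lowest located minimum. The saddle point carries a single imaginary frequency of 428i cm-1. The path runs in one stage.

Next I take the bond that breaks. The optimised structures have O8-C6 at 1.42 Å at the reactant end of the path and O8-C6 at 1.94 Å at the transition state. The forecast of 1.95 Å for O8-C6 proved 0.01 Å too long, which counts as a hit.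

Then the bond that forms. Here the path shows C9-C4 at 1.54 Å at the product end of the path and C9-C4 at 2.39 Å at the transition state. The forecast of 2.30 Å for C9-C4 proved 0.09 Å too short, which counts as a hit.

Lengths are one measure, and I want a second. By bond order is meant the Wiberg bond order in the IAO basis, by charge the IAO charge, at B3LYP-D3(BJ)/def2-SVP. In the ring I find a C9-C4 bond order of 0.30 at the transition state and an O8-C6 bond order of 0.42. Around them stand a C3-O8 bond order of 1.36 and a C6-C7 bond order of 1.39. The remaining pair is a C9-C3 bond order of 1.47 and a C7-C4 bond order of 1.54.

Now I ask how far the two main bonds have come. For the new bond, C9-C4 stands at 30% of its change in bond order. For the old one, O8-C6 stands at 56% of its change in bond order. O8-C6 is further along than C9-C4 at the transition state. So making and breaking are less balanced than the forecaster judged. On average the two forming and breaking bonds stand at 43% of their change in bond order at the transition state. The same saddle point has a synchronicity of 0.70 at the transition state. The blind forecast that the transition state would be central holds: this is a central transition state.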